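The drawing to start from is `C[C:3]#[N+:7][N-:9]c1ccc(C#N)cc1.c1csc([CH:8]=[O:5])c1>>C[C:3]1=[N:7][N:9](c2ccc(C#N)cc2)[C@H:8](c2cccs2)[O:5]1`. On the left, a methyl group sits on C3, and C3 is triply bonded to N7, which bears a formal plus charge. N9 bears a formal minus charge and a benzene ring with a cyano group at its para position. In the other molecule, C8 carries one hydrogen and a thiophene ring, and it is doubly bonded to O5.

As drawn, from left to right, this step is a 1,3-dipolar cycloaddition of a nitrile imine to a carbonyl group.

Partner A is `C[C:3]#[N+:7][N-:9]c1ccc(C#N)cc1`, which bears C3, N7 and N9, and partner B is `[O:5]=[CH:8]c1cccs1`, which bears O5 and C8.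

Which bonds have to change? Two bonds must form, C3-O5 and N9-C8. The product holds a five-membered ring. C3-N7 is drawn triple on the left and double on the right. O5-C8 drops to a single bond.

Does an intermediate lie between the two sides of the drawing? The path runs in one stage, and its saddle point has a single imaginary frequency of 366i cm-1.

How far apart are the atoms of the new bonds at that saddle point? The optimised structure has C3-O5 at 1.94 Å and N9-C8 at 2.39 Å at the transition state, set beside C3-O5 measuring 1.36 Å at the product end of the path and N9-C8 measuring 1.47 Å.

Charges are IAO charges and bond orders are Wiberg bond orders in the IAO basis, at B3LYP-D3(BJ)/def2-SVP. What do the new bonds look like in these terms? The saddle point carries a C3-O5 bond order of 0.32 at the transition state and an N9-C8 bond order of 0.21. The two multiple bonds of the partners stand at a C3-N7 bond order of 2.16 and an O5-C8 bond order of 1.49.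

Where, then, does the saddle point lie between the two ends? In the calculation, the two forming bonds have made 26% of their change in bond order on average, and the saddle point is early.

Which partner gives electrons? Partner A has given up 0.09 e of charge at the transition state, and partner B has taken up 0.09 e of charge at the transition state. The frontier orbitals speak to the same question: the gap from the HOMO of partner A to the LUMO of partner B at B3LYP-D3(BJ)/def2-SVP, 3.7 eV, is smaller than the gap from the HOMO of partner B to the LUMO of partner A at B3LYP-D3(BJ)/def2-SVP, 5.6 eV.

Energies come next. The setting, unless another is named: electronic energy, ωB97M-V/def2-TZVP//B3LYP-D3(BJ)/def2-SVP, the gas phase, with a barrier measured from the complex of the two partners.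

What does it cost to bend each partner into its shape at the saddle point? Here the electronic distortion energy of partner B at B3LYP-D3(BJ)/def2-SVP in the gas phase, 3.2 kcal/mol, is smaller than that of partner A, 16.4 kcal/mol. Opposite these costs stands an electronic interaction energy of -24.2 kcal/mol between the two distorted partners at the transition state at B3LYP-D3(BJ)/def2-SVP in the gas phase.

How high is the barrier of the step? The calculation arrives at a barrier of 11.4 kcal/mol above the complex of the two partners, in electronic energy at ωB97M-V/def2-TZVP//B3LYP-D3(BJ)/def2-SVP in the gas phase.

And where does the step end, once the ring has closed? It closes with a -43.7 kcal/mol reaction energy between the minima at the two ends of the path, in electronic energy at ωB97M-V/def2-TZVP//B3LYP-D3(BJ)/def2-SVP in the gas phase.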